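What could the forecaster see, and what was hidden from it? It had the drawn structures, the bonds that change, the method and the medium. It had no energy, no length and no bond order from the calculation. The reaction as drawn is `Br[c:5]1[cH:4][cH:1]o[cH:3]1.CO/[CH:9]=[CH:2]/[N+](=O)[O-]>>CO[C@@H:9]1[C@@H:3]2O[C@@H:1]([CH:4]=[C:5]2Br)[C@H:2]1[N+](=O)[O-]`. To keep the names straight, partner A is `Br[c:5]1[cH:4][cH:1]o[cH:3]1`, which bears C1, C3, C4 and C5, and partner B is `CO/[CH:9]=[CH:2]/[N+](=O)[O-]`, which bears C2 and C9.

What can anyone read off the drawing? Partner A is a ring of five atoms, four carbons and one oxygen, with bromine on C5. C1 and C3 are the two ring carbons next to the oxygen. Partner B is an alkene that bears a nitro group on C2 and a methoxy group on C9. C1-C2 forms and C3-C9 forms, so the oxygen ends up as a bridge in a bicyclic product. The reacting atoms make a ring of six at the saddle point, and the arrangement is endo.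

How did the forecaster get from there to its guesses? The forecaster reasoned that the nitro group pulls electrons from the alkene and that the methoxy group pushes them in. It therefore expected C9 to be the carbon most open to attack by partner A. The forecaster thought that bromine dampens partner A only weakly and that it should not decide between C1 and C3. From this it expected C3-C9 to be the shorter of the two new bonds at the saddle point, with C1-C2 expected to be the longer. For the barrier, the forecaster argued that partner A would have to give up the special stability of its ring. It also expected a penalty in free energy for bringing two molecules into one. With one bond expected to be further on than the other, the forecaster judged that the saddle point as a whole would lie in the middle of the path.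

Which question comes next for a sceptic? The geometry, bond by bond. How long is the bond at C9? The optimised saddle point has C3-C9 measuring 1.89 Å at the transition state. On that distance, the forecast of 2.10 Å for C3-C9 is 0.21 Å longer than the calculated value. And the other new bond? The same structure shows C1-C2 measuring 2.29 Å. The forecast of 2.50 Å for C1-C2 is 0.21 Å longer than the calculated value. For scale, the path finishes with C1-C2 measuring 1.57 Å at the product end of the path and C3-C9 measuring 1.57 Å.

A length alone does not tell how much bonding there is, and a measure has to be agreed on: bond orders are Wiberg bond orders in the IAO basis and charges are IAO charges, at B3LYP-D3(BJ)/def2-SVP. By that measure C3-C9 stands at 61% of its change in bond order at the transition state, and C1-C2 stands at 36% of its change in bond order. What of the pair as a whole? In the calculation, the two forming bonds have made 48% of their change in bond order on average. As to where the saddle point lies, the blind forecast that the transition state would be central holds: the saddle point is central.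

Does charge pass between the two molecules? The analysis finds that partner A has given up 0.21 e of charge at the transition state.

How high is the climb? Before any energy a convention is needed: barriers are counted from the separated molecules; unless something else is named they are given in free energy (harmonic, 1 atm), in the gas phase, at ωB97M-V/def2-TZVP//B3LYP-D3(BJ)/def2-SVP. What does it cost to bend each molecule into shape, and what comes back? Here the 23.6 kcal/mol of electronic energy to distort partner A, the 20.9 kcal/mol of electronic energy to distort partner B and the electronic interaction energy of -25.6 kcal/mol between them add up to the barrier of 18.9 kcal/mol in electronic energy above the separated molecules at B3LYP-D3(BJ)/def2-SVP in the gas phase. Where does the reaction end in free energy? The computed balance is a reaction energy of 4.2 kcal/mol in free energy (harmonic, 1 atm) between the separate, relaxed molecules of the two sides at ωB97M-V/def2-TZVP//B3LYP-D3(BJ)/def2-SVP in the gas phase. The quantity that was asked for remains, and the calculation gives a 37.4 kcal/mol barrier in free energy (harmonic, 1 atm) above the separated molecules at ωB97M-V/def2-TZVP//B3LYP-D3(BJ)/def2-SVP in the gas phase. Against that number, the blind forecast of 32.0 kcal/mol for the barrier in free energy (harmonic, 1 atm) above the separated molecules at ωB97M-V/def2-TZVP//B3LYP-D3(BJ)/def2-SVP in the gas phase lies 5.4 kcal/mol under the calculated value.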